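In the labelled reaction `C[C@H:7]1[CH:9]=[C:2](c2ccccn2)[CH2:8][N:5]=[N:4]1>>C/[CH:7]=[CH:9]/[C:2](c1ccccn1)=[CH2:8].[N:5]#[N:4]`, a methyl group sits on C7, a pyridine ring sits on C2, and C8 and C9 carry hydrogen alone. The step drawn here, read from left to right, is a retro-Diels-Alder loss of dinitrogen from a 3,6-dihydropyridazine to a diene.

The reactant, `C[C@H:7]1[CH:9]=[C:2](c2ccccn2)[CH2:8][N:5]=[N:4]1`, is a six-membered ring of four carbons and two nitrogens. Going round the ring from C7, the atoms run C9, C2, C8, N5, N4 and back to C7. C7 carries the methyl group and one hydrogen, is a stereocentre as drawn, and is bonded to N4 and C9. C9 carries one hydrogen and is joined by a double bond to C2. C2 carries no hydrogen. Its substituent is the pyridine ring, attached through the ring carbon next to the pyridine nitrogen. None of the atoms of the pyridine ring is labelled, and none of its bonds changes. C8 is a methylene carbon lying between C2 and N5, and N5 and N4 are joined by a double bond. The two carbons bonded to the nitrogens therefore differ as drawn: C7 bears the methyl group, whereas C8 bears two hydrogens and stands directly beside the carbon that holds the pyridine ring. C7 is separated from that carbon by C9.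

Two bonds break, C7-N4 and C8-N5, and these cut the nitrogen pair out of the ring. No new connection between atoms is made anywhere in the step; the other changes are changes of bond order along bonds already present. The two nitrogens leave as dinitrogen, `[N:5]#[N:4]`, and N5-N4 rises to a triple bond. In the carbon chain, C7-C9 rises to a double bond, C2-C8 rises to a double bond, and C9-C2 drops to a single bond. The product is the open-chain diene `[CH2:8]=[C:2](/[CH:9]=[CH:7]/C)c1ccccn1`. Its four-carbon unit runs C7, C9, C2, C8, with the methyl group on the end carbon C7, a methylene end at C8, and the pyridine ring on the inner carbon C2. C7 is no longer a stereocentre, and the C7-C9 double bond is drawn trans.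

A bond's progress is the share made of its change in Wiberg bond order from end to end of the path; the energies, electronic, in the gas phase, at B3LYP-D3(BJ)/def2-SVP, count from the minimum at the reactant end of the path. 8.9 kcal/mol is the barrier, -30.0 kcal/mol the reaction energy. The saddle point has C7-N4 at 1.89 Å (bond order 0.54) and C8-N5 at 1.77 Å (bond order 0.64). At the saddle point the two breaking bonds have come 38% of their way on the mean; its class, 274 steps computed alike, has a median of 38%, with eight of ten from 35% to 41%: this step lies inside that span. Cut in two at their median reaction energy, -31.5 kcal/mol, these steps stand so: the more downhill half has its saddle points at a median of 38%, the other half at 39%: within a point of each other: in this class the two halves do not part; this step is of the less downhill half. Three classes computed alike, in the order of their median reaction energies, each with that median and with the median of how far the bonds have come at its saddle points: this step's class, 274 steps: -31.5 kcal/mol, 38%; a [2+2] cycloaddition of a ketene with an alkene to a cyclobutanone, 53 steps: -28.4 kcal/mol, 41%; a [2+2] cycloreversion of a cyclobutanone to a ketene and an alkene, 32 steps: +22.7 kcal/mol, 52%. Within 3 points of the median of this step's class: there lie eight of ten or more of its steps, and so much a next step of the class has to allow for.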